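`[cH:3]1[c:4]([C:7]([NH:6][c:1]2c(n(C)n[cH:8]2)N2CCC[C@H](N)CC2)=[O:5])cccc1`

The molecule joins a pyrazole ring, a phenyl ring and an azepane ring. The pyrazole has a methyl group on one ring nitrogen; its carbon C1 bears the amide nitrogen N6, and the adjacent ring carbon bears the azepane through that ring's nitrogen. The azepane also carries a primary amine on one ring carbon. N6 holds H6 and is bonded to the carbonyl carbon C7, which holds O5 and links through C4 to the phenyl ring.

`[cH:3]1[c:4]([C:7]([NH:6][c:1]2c(n(C)n[cH:8]2)N2CCC[C@H](N)CC2)=[O:5])cccc1`

The moving part is C7-N6, the link between the pyrazole side and the benzoyl side. The step is a rotation about the bond from carbon to nitrogen of an N-aryl amide. C1 and H6 trade places: C1 is on the side of O5 in the starting form, H6 in the final form. The neural network potential OrbMol v2 yielded energies and structures.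

The forecaster was given a note on the starting form, the drawing and the kind of step, and no number. It read the starting form as the usual extended arrangement, with the rings far apart, and judged it well stabilised, as H6 could lean toward the azepane nitrogen and the primary amine might reach O5. The final form, it reasoned, put H6 beside O5 and pushed the pyrazole toward the phenyl ring, forcing both rings to twist, adding crowding from the bulky amine substituent and weakening any contact between H6 and the azepane nitrogen. Some edge-to-face attraction between the rings offset part of this cost, yet it still placed the final form clearly above the starting form. For the barrier it began with the loss of overlap between the nitrogen lone pair and the carbonyl, and took a plain secondary amide as its reference. The pyrazole shared that lone pair and the phenyl ring competed by donating to the carbonyl, so it judged the amide resonance weakened and the barrier reduced. At the transition state it pictured N6 pyramidalising and C7-N6 stretching as its double-bond character disappeared.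

The calculation follows the motion through the minima and the saddle point between them. The torsion angle O5-C7-N6-H6 is about 175° in the starting form, 67° at the top of the barrier and about 0° in the final form. The torsion angle O5-C7-N6-C1 runs from about -5° in the starting form to -61° at the top of the barrier and to about -150° in the final form. C7-N6 is 1.36 Å in the starting form, 1.44 Å at the top of the barrier and 1.38 Å in the final form. The forecast of 1.44 Å for the axis at the saddle point met the computed value. The total of the bond angles around N6 moves from 360° through about 335° at the top of the barrier to 354°. At the top of the barrier C1 and H6 straddle the carbonyl plane and lean toward O5. A turn about C7-C4 comes with the motion: the tilt about C7-C4, counted from flat, is about 35° in the starting form, about 0° at the top of the barrier and about 35° in the final form. At the top of the barrier C7-C4 stands at 1.49 Å; it is 1.50 Å in the starting form and 1.50 Å in the final form. The departure from flat about C1-N6 goes from about 85° through about 85° at the top of the barrier to about 75°. OrbMol v2 aims to copy ωB97M-V in def2-TZVPD.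

The energies complete the profile. Barriers count from the first minimum, as gas-phase electronic energy. The rotation passes over a saddle point 16.8 kcal/mol above the start. The barrier belongs to a single initial conformer. On the barrier the forecaster gave 16.5 kcal/mol, which is 0.3 kcal/mol too low. Just one of the two paths over the top was calculated. The second minimum sits 2.9 kcal/mol above the first, which leaves 13.9 kcal/mol for the reverse step. For end minus start the forecast came to 5.0 kcal/mol, 2.1 kcal/mol too high.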